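In the reaction `C/[CH:8]=[CH:3]/[CH:9]=[CH:6]/CO.NC(=O)[CH:7]=[CH2:2]>>C[C@@H:8]1[CH:3]=[CH:9][C@H:6](CO)[CH2:2][C@@H:7]1C(N)=O`, a methyl group sits on C8 and a hydroxymethyl group on C6, the two ends of the diene, while a carbamoyl group sits on C7 of the dienophile, whose other carbon, C2, is a methylene end. As drawn, from left to right, this step is a Diels-Alder reaction. Two bonds form, C8-C7 and C6-C2, and a ring of six atoms closes. C3-C9 rises to a double bond, and C8-C3, C9-C6 and C7-C2 each drop to a single bond. The path in question runs through an endo transition state, with the amide carbonyl group s-cis to the reacting C7-C2 double bond.

The forecaster reasoned that one amide group is a modest acceptor, so the electronic activation should be mild. It reasoned that the two end groups would raise the donor character of the diene, but that they would also hinder both forming bonds. One would expect the change of two pi bonds into two sigma bonds to release energy. The forecaster judged the lost conjugation in the dienophile to be a small cost. Substituents at three of the four new saturated centres should trim the release slightly.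

The next question is how high the climb to the transition state is. Unless something else is named, barriers are counted from the separated molecules and given in electronic energy, in the gas phase, at ωB97M-V/def2-TZVP//B3LYP-D3(BJ)/def2-SVP. The calculation gives a barrier of 16.4 kcal/mol at ωB97M-V/def2-TZVP//B3LYP-D3(BJ)/def2-SVP in the gas phase, in electronic energy, above the separated molecules. The blind forecast of 22.0 kcal/mol for the barrier in electronic energy above the separated molecules at ωB97M-V/def2-TZVP//B3LYP-D3(BJ)/def2-SVP in the gas phase proved 5.6 kcal/mol too high.

Zero-point energy is the vibrational energy that a molecule keeps even at absolute zero. With it included, the step has a barrier of 18.6 kcal/mol at ωB97M-V/def2-TZVP//B3LYP-D3(BJ)/def2-SVP in the gas phase, in electronic energy with zero-point energy, above the separated molecules. Going from electronic energy to electronic energy with zero-point energy at B3LYP-D3(BJ)/def2-SVP in the gas phase raises the barrier, counted from the separated molecules, by 2.2 kcal/mol. Enthalpy brings a barrier of 17.4 kcal/mol at ωB97M-V/def2-TZVP//B3LYP-D3(BJ)/def2-SVP in the gas phase, in enthalpy, above the separated molecules. The harmonic treatment of free energy brings a barrier of 32.9 kcal/mol at ωB97M-V/def2-TZVP//B3LYP-D3(BJ)/def2-SVP in the gas phase, in free energy (harmonic, 1 atm), above the separated molecules. Going from electronic energy to free energy (harmonic, 1 atm) at B3LYP-D3(BJ)/def2-SVP in the gas phase raises the barrier, counted from the separated molecules, by 16.5 kcal/mol. The treatment of the low modes yields a barrier of 33.1 kcal/mol at ωB97M-V/def2-TZVP//B3LYP-D3(BJ)/def2-SVP in the gas phase, in free energy (low modes after Grimme, 1 atm), above the separated molecules. A change of standard state leads to a barrier of 31.0 kcal/mol at ωB97M-V/def2-TZVP//B3LYP-D3(BJ)/def2-SVP in the gas phase, in free energy (harmonic, 1 M), above the separated molecules and to a barrier of 31.2 kcal/mol at ωB97M-V/def2-TZVP//B3LYP-D3(BJ)/def2-SVP in the gas phase, in free energy (low modes after Grimme, 1 M), above the separated molecules.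

The count can also start from the complex of the two partners, the minimum at the reactant end of the path. From that minimum the climb is a barrier of 23.9 kcal/mol at ωB97M-V/def2-TZVP//B3LYP-D3(BJ)/def2-SVP in the gas phase, in electronic energy, above the complex of the two partners. The same start carries a barrier of 26.5 kcal/mol at ωB97M-V/def2-TZVP//B3LYP-D3(BJ)/def2-SVP in the gas phase, in free energy (low modes after Grimme, 1 atm), above the complex of the two partners. Counted from the complex of the two partners the barrier in electronic energy at B3LYP-D3(BJ)/def2-SVP in the gas phase is 10.8 kcal/mol higher than counted from the separated molecules. Keep basis-set superposition in mind: with a double-zeta basis, partners that sit close use each other's basis functions, so the complex and the saddle point both come out a few kcal/mol too low relative to the separated molecules.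

The step ends in the ring `C[C@@H]1C=C[C@H](CO)C[C@@H]1C(N)=O`. As for the overall energy change, the blind forecast of -38.0 kcal/mol for the reaction energy in electronic energy between the separate, relaxed molecules of the two sides at ωB97M-V/def2-TZVP//B3LYP-D3(BJ)/def2-SVP in the gas phase proved 4.6 kcal/mol too high. The step has a reaction energy of -42.6 kcal/mol at ωB97M-V/def2-TZVP//B3LYP-D3(BJ)/def2-SVP in the gas phase, in electronic energy, between the separate, relaxed molecules of the two sides. The path has a reaction energy of -35.1 kcal/mol at ωB97M-V/def2-TZVP//B3LYP-D3(BJ)/def2-SVP in the gas phase, in electronic energy, between the minima at the two ends of the path. The path also shows a reaction energy of -32.6 kcal/mol at B3LYP-D3(BJ)/def2-SVP in the gas phase, in electronic energy, between the minima at the two ends of the path.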